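Start from the drawing. In `COC[N:3]=[N+:9]=[N-:4]` the methoxymethyl group sits on N3, N9 is the middle nitrogen, and the terminal nitrogen N4 carries no group at all. In `C[C:7]1=[CH:2]C1` the double bond joins C7 and C2 inside a three-membered ring: C7 holds a methyl group, C2 holds one hydrogen, and the third ring atom is a methylene. The two ends of the azide differ and the two ends of the double bond differ, so there are two ways to put them together.

Path one is the methyl-bearing carbon at terminal nitrogen path, `COC[N:3]=[N+:9]=[N-:4].C[C:7]1=[CH:2]C1>>COC[N:3]1[N:9]=[N:4][C@:7]2(C)C[C@H:2]12`. Here N3-C2 forms and N4-C7 forms, giving `COCN1N=N[C@]2(C)C[C@H]12`. Path two is the methyl-bearing carbon at substituted nitrogen path, `COC[N:3]=[N+:9]=[N-:4].C[C:7]1=[CH:2]C1>>COC[N:3]1[N:9]=[N:4][C@H:2]2C[C@@:7]12C`. Here N3-C7 forms and N4-C2 forms, giving `COC[N:3]1[N:9]=[N:4][C@H:2]2C[C@:7]21C`. Either way two bonds form, the link between C2 and C7 drops to a single bond, as does the link between N3 and N9, and the product has a five-membered ring sharing the C2-C7 edge with the three-membered ring. The difference is who meets whom: on path two the nitrogen with the methoxymethyl group ends up bonded to the carbon with the methyl group, and on path one it ends up bonded to the carbon with the hydrogen.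

The forecaster reasoned that C2 would carry the larger share of the alkene's donor orbital. It mistook N3 for the end of the azide that accepts density, which is in fact the terminal nitrogen N4. On that premise, matching donor to acceptor should place N3 on C2 and N4 on C7. The forecaster argued that the methoxymethyl group on N3 would sit beside the methyl on C7 in the other arrangement. That contact should twist the approach of the two molecules. The forecaster expected that the methyl-bearing carbon at terminal nitrogen path would have the lower barrier.

Barriers are counted from the separated molecules; unless something else is named they are given in electronic energy, in the gas phase, at ωB97M-V/def2-TZVP//B3LYP-D3(BJ)/def2-SVP. The blind forecast that the methyl-bearing carbon at terminal nitrogen path would have the lower barrier does not hold: the barrier in electronic energy above the separated molecules at ωB97M-V/def2-TZVP//B3LYP-D3(BJ)/def2-SVP in the gas phase on the methyl-bearing carbon at terminal nitrogen path, 15.6 kcal/mol, and that on the methyl-bearing carbon at substituted nitrogen path, 15.2 kcal/mol, are about the same. Side by side, the barrier in electronic energy above the separated molecules at ωB97M-V/def2-TZVP//B3LYP-D3(BJ)/def2-SVP in the gas phase of the methyl-bearing carbon at substituted nitrogen path and that of the methyl-bearing carbon at terminal nitrogen path lie 0.4 kcal/mol apart, which counts as about the same. For these notes, the methyl-bearing carbon at substituted nitrogen path and the methyl-bearing carbon at terminal nitrogen path lie too close to name a winner.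

Next, the saddle points. On both paths the reacting atoms N3, N9, N4, C7 and C2 form a ring of five atoms at the transition state. For everything below, the bond orders are of Wiberg's kind, in the IAO basis and the charges are IAO charges, at B3LYP-D3(BJ)/def2-SVP. On position along the path, the transition state is early in both paths.

Take the two forming bonds of path one. N3-C2 stands at 25% of its change in bond order at the transition state of the methyl-bearing carbon at terminal nitrogen path, and N4-C7 stands at 26% of its change in bond order. At the transition state of the methyl-bearing carbon at terminal nitrogen path, N4-C7 and N3-C2 are about equally far along. Path two, same question. N3-C7 stands at 23% of its change in bond order at the transition state of the methyl-bearing carbon at substituted nitrogen path, and N4-C2 stands at 27% of its change in bond order.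

Now the charges, nitrogens before carbons. At the nitrogen ends, the two paths are about the same in the charge on N3 and the charge on N4, all at the transition state. The alkene carbons are where the partners swap: C2 meets N3 on one path and N4 on the other. On path one, C2 and C7 have a charge of -0.14 e on C2 at the transition state of the methyl-bearing carbon at terminal nitrogen path and a charge of 0.01 e on C7. On path two, the same two atoms have a charge of -0.17 e on C2 at the transition state of the methyl-bearing carbon at substituted nitrogen path and a charge of 0.05 e on C7.

Then the product side of the step, with its two fused rings. Here the reaction energy in electronic energy between the separate, relaxed molecules of the two sides at ωB97M-V/def2-TZVP//B3LYP-D3(BJ)/def2-SVP in the gas phase on the methyl-bearing carbon at terminal nitrogen path, -56.7 kcal/mol, and that on the methyl-bearing carbon at substituted nitrogen path, -56.1 kcal/mol, are about the same.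

One closing comparison of barrier heights: the barrier in electronic energy above the separated molecules at B3LYP-D3(BJ)/def2-SVP in the gas phase on the methyl-bearing carbon at terminal nitrogen path, 9.9 kcal/mol, and that on the methyl-bearing carbon at substituted nitrogen path, 9.4 kcal/mol, are about the same.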